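`C=C/[CH:6]=[N+:8](\C)[CH2-:7].c1ccc([C:1]#[CH:4])nc1`

Which bonds have to be made and broken at C6, C7, C1 and C4 is read from the reaction as drawn: `C=C/[CH:6]=[N+:8](\C)[CH2-:7].c1ccc([C:1]#[CH:4])nc1>>C=C[C@H:6]1[N:8](C)[CH2:7][CH:4]=[C:1]1c1ccccn1`. The step drawn here, read from left to right, is a 1,3-dipolar cycloaddition of an azomethine ylide to an alkyne. The new bonds on the product side are C6-C1 and C7-C4, and no bond is drawn as gone. C6-N8 drops to a single bond, and C1-C4 drops from a triple to a double bond. On the left, the ylide is an open chain. C6 carries a hydrogen and a vinyl group and is double-bonded to N8. N8 carries a methyl group and a formal positive charge. C7, a methylene end bonded to N8, carries a formal negative charge. The alkyne partner is an ethynylpyridine: C1 bears the pyridine ring, joined through the ring carbon beside the ring nitrogen, and C4 bears a hydrogen. On the right stands one neutral molecule, a dihydropyrrole with a five-membered ring that runs N8, C6, C1, C4, C7. In this ring, N8 is a neutral tertiary amine nitrogen, and C6 is a stereocentre, drawn with one configuration, bonded to N8, C1, the vinyl group and its hydrogen. The geometries come from B3LYP-D3(BJ)/def2-SVP and stay the same at both levels; a reaction energy is the difference between the separate, relaxed molecules of the two sides; all energies are electronic energies in the gas phase. At B3LYP/def2-SVP this step's reaction energy is -73.0 kcal/mol; at B3LYP-D3(BJ)/def2-SVP it is -81.5 kcal/mol, a shift of -8.5 kcal/mol. In this class, with 482 steps counted, the shift has a median of -7.4 kcal/mol, eight of ten from -9.2 kcal/mol to -6.0 kcal/mol; this step, one of those counted, lies inside that span. Given a further step of the class, take 7.4 kcal/mol off the value at B3LYP/def2-SVP, and the result estimates its reaction energy at B3LYP-D3(BJ)/def2-SVP, give or take 1.8 kcal/mol (how far the span above reaches from its median); what the margin covers is the shift's spread among the counted steps, not the error of either level. Worked on this step, -73.0 kcal/mol less 7.4 kcal/mol makes -80.4 kcal/mol; at B3LYP-D3(BJ)/def2-SVP the calculation gives -81.5 kcal/mol; the difference, 1.1 kcal/mol, is inside the margin.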